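The question is which bonds have to be made and broken in `CC(C)[C@H:8](CC#N)[C:9](=O)[CH:4]=[N+:2]=[N-:6]>>CC(C)[C@H:8](CC#N)[CH:4]=[C:9]=O.[N:2]#[N:6]`, and what each reacting atom bears at the end. As drawn, from left to right, this step is a Wolff rearrangement.

C8-C4 forms; C8-C9 and C4-N2 break. These three changes lie within a chain of five reacting atoms in the reactant: C8, C9, C4, N2 and N6. The reactant is an open-chain diazo ketone. As drawn, C8 is a stereocentre that bears one hydrogen, an isopropyl group, a cyanomethyl group and C9. C9 is the ketone carbon: it holds its oxygen by a double bond and is joined by single bonds to C8 and C4. C4 bears one hydrogen and is doubly bonded to N2. N2 carries the formal positive charge and is doubly bonded to N6, which carries the formal negative charge. The isopropyl group, the cyano group, the hydrogen on C8 and the hydrogen on C4 appear in the list of changing bonds at no point. The reactant and both products are drawn with no ring.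

Two molecules come out of the one reactant. C9-C4 rises to a double bond, and N2-N6 rises to a triple bond. In the ketene, C8 bears C4 where the reactant had C9, C4 bears C8 and its hydrogen, and C9 bears two double bonds, one to C4 and one to the oxygen. The second product is dinitrogen, which holds no bond to carbon. Both products are drawn with no formal charges.

Both barriers count from the reactant at its lowest located minimum, at B3LYP-D3(BJ)/def2-SVP in the gas phase, with geometries and harmonic frequencies of that level; in this class one molecule passes through the saddle point. The energy that vibrations keep at absolute zero, the zero-point energy, differs between starting point and saddle point: that difference is added. A correction of -3.6 kcal/mol leads from 43.7 kcal/mol in electronic energy to 40.1 kcal/mol with zero-point energy. 104 reactions counted for the class: a median correction of -3.6 kcal/mol, four in five between -3.9 kcal/mol and -3.3 kcal/mol. Taking 3.6 kcal/mol off the electronic barrier of each of these reactions gave the one with zero-point energy to within 0.3 kcal/mol in at least four cases in five: the margin to keep. 43.7 kcal/mol less 3.6 kcal/mol leaves 40.1 kcal/mol; computed: 40.1 kcal/mol; the gap, 0.0 kcal/mol, lies inside the margin. With the geometries unchanged, a better level, ωB97M-V/def2-TZVP, gives this step an electronic barrier of 34.1 kcal/mol.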